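On the left of `CC(C)/[CH:3]=[S+:2]/[O-:1].CS/[CH:4]=[CH:8]/C>>CS[C@@H:4]1[O:1][S:2][C@@H:3](C(C)C)[C@H:8]1C`, C3 of the sulfine carries an isopropyl group and a hydrogen and is doubly bonded to S2, which bears O1. In the alkene, C4 carries a methylthio group and C8 carries a methyl group. Two bonds form, C3-C8 and O1-C4. C3-S2 drops to a single bond, and C8-C4 drops to a single bond. The product holds a five-membered ring of O1, S2, C3, C8 and C4, with the methylthio group on the ring carbon next to oxygen and the isopropyl group on the ring carbon next to sulfur. As drawn, from left to right, this step is a 1,3-dipolar cycloaddition of a sulfine (a thiocarbonyl oxide) to an alkene. This sulfine has two forms, and this step starts from the one with the larger group on carbon across from the oxygen; its barrier and reaction energy count from that form alone. The saddle point in question is the endo one. Endo and exo go by the alkene's methyl group here, and not by its thioether group.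

How high does this saddle point stand above the two separated molecules? And how far does that answer depend on the kind of energy and on the level of theory chosen to state it? Unless the sentence names something else, read every energy as electronic energy at ωB97M-V/def2-TZVP on geometries from B3LYP-D3(BJ)/def2-SVP in the gas phase and every barrier as measured from the separated molecules. On that footing, the calculation finds a barrier of 15.0 kcal/mol above the separated molecules, in electronic energy at ωB97M-V/def2-TZVP//B3LYP-D3(BJ)/def2-SVP in the gas phase.

The kinds of energy can now be taken in turn. With the vibrational zero included, the step has a barrier of 16.8 kcal/mol above the separated molecules, in electronic energy with zero-point energy at ωB97M-V/def2-TZVP//B3LYP-D3(BJ)/def2-SVP in the gas phase. The next kind brings a barrier of 16.0 kcal/mol above the separated molecules, in enthalpy at ωB97M-V/def2-TZVP//B3LYP-D3(BJ)/def2-SVP in the gas phase. Passing to free energy, the same saddle point stands at a barrier of 30.6 kcal/mol above the separated molecules, in free energy (harmonic, 1 atm) at ωB97M-V/def2-TZVP//B3LYP-D3(BJ)/def2-SVP in the gas phase. A separate treatment of the low modes leads to a barrier of 31.0 kcal/mol above the separated molecules, in free energy (low modes after Grimme, 1 atm) at ωB97M-V/def2-TZVP//B3LYP-D3(BJ)/def2-SVP in the gas phase. The standard state of a free energy names the reference amount of each species to which the value refers: a fixed pressure for a gas, a fixed concentration for dissolved molecules. On the concentration scale, the first of these two free energies becomes a barrier of 28.7 kcal/mol above the separated molecules, in free energy (harmonic, 1 M) at ωB97M-V/def2-TZVP//B3LYP-D3(BJ)/def2-SVP in the gas phase. The second becomes a barrier of 29.1 kcal/mol above the separated molecules, in free energy (low modes after Grimme, 1 M) at ωB97M-V/def2-TZVP//B3LYP-D3(BJ)/def2-SVP in the gas phase.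

What happens when the structures stay as they are and only the level of theory changes? With the saddle point and the minima on both sides kept as optimised at B3LYP-D3(BJ)/def2-SVP, the barrier in electronic energy above the separated molecules in the gas phase comes to 3.1 kcal/mol at B3LYP-D3(BJ)/def2-SVP, 7.4 kcal/mol at M06-2X/6-311+G(d,p), 2.5 kcal/mol at PBE0-D3(BJ)/def2-SVP, 10.8 kcal/mol at PBE0-D3(BJ)/def2-TZVP and 15.0 kcal/mol at ωB97M-V/def2-TZVP. Each of these values can then be set against the level of the geometries themselves. For the first comparison, from B3LYP-D3(BJ)/def2-SVP to M06-2X/6-311+G(d,p)//B3LYP-D3(BJ)/def2-SVP the barrier, counted from the separated molecules, rises by 4.3 kcal/mol; both barriers are in electronic energy in the gas phase. In the second, from B3LYP-D3(BJ)/def2-SVP to PBE0-D3(BJ)/def2-SVP//B3LYP-D3(BJ)/def2-SVP the barrier, counted from the separated molecules, moves by 0.6 kcal/mol: the two values count as about the same; both barriers are in electronic energy in the gas phase. In the third, from B3LYP-D3(BJ)/def2-SVP to PBE0-D3(BJ)/def2-TZVP//B3LYP-D3(BJ)/def2-SVP the barrier, counted from the separated molecules, rises by 7.7 kcal/mol; both barriers are in electronic energy in the gas phase.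

Beyond the saddle point lies the ring. The step ends with a -31.5 kcal/mol reaction energy between the minima at the two ends of the path, in electronic energy at B3LYP-D3(BJ)/def2-SVP in the gas phase. The calculation also has a -26.6 kcal/mol reaction energy between the minima at the two ends of the path, in electronic energy at ωB97M-V/def2-TZVP//B3LYP-D3(BJ)/def2-SVP in the gas phase.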